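Groups first, as drawn in `O[CH3:4].[H]/N=[CH:6]\[O:3]N>>[H]/N=[CH:6]\[CH2:4]O.N[OH:3]`: C4 is the methyl carbon of methanol, with the hydroxyl group on it and H4 as one of its three hydrogens, and C6, in the other molecule, bears one hydrogen, a double bond to an imine nitrogen that has its own hydrogen, and O3, which carries an amino group.

A carbon-carbon bond forms, a hydrogen-oxygen bond forms, a carbon-hydrogen bond breaks and a carbon-oxygen bond breaks: this step and the other members of its class, steps that start from two molecules, taken from a public data set and computed anew, share this pattern of bonds. In the steps of one class the same bonds change and the same ones share an atom; the members have at most 10 non-hydrogen atoms.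

Methanol brings one carbon and one oxygen; the other molecule is an open chain of four non-hydrogen atoms: imine nitrogen, C6, O3, amino nitrogen. Two bonds break: C4-H4 on methanol and C6-O3 on the chain. Two bonds form: C4-C6 between the two carbons, and O3-H4 between the chain's oxygen and the hydrogen taken from methanol. At the saddle point the reacting atoms C4, H4, O3 and C6 form a ring of four atoms. New in the products is a two-carbon chain, with C4 now bearing C6, the hydroxyl group and two hydrogens, and C6 bearing C4 where O3 stood; O3 leaves with the amino group and now bears H4, as hydroxylamine.

Electronic energies in the gas phase, barriers from the separated molecules; both levels on geometries from B3LYP-D3(BJ)/def2-SVP.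

-5.0 kcal/mol: by so much this step's barrier moves from B3LYP/def2-SVP, 79.0 kcal/mol, to B3LYP-D3(BJ)/def2-SVP, 74.0 kcal/mol. The 72 steps of its class computed alike show -5.5 kcal/mol in the median for that change, eight of ten between -7.0 kcal/mol and -4.1 kcal/mol: this step lies inside that span. A next step of this class computed alike: its barrier at B3LYP/def2-SVP plus the class's median, give or take 1.5 kcal/mol, is what to expect at B3LYP-D3(BJ)/def2-SVP: it held in eight of ten or more of these steps. Taken as it is, this step's barrier at B3LYP/def2-SVP misses the one at B3LYP-D3(BJ)/def2-SVP by 5.0 kcal/mol; once the median is added the distance is 0.5 kcal/mol (the sum: 73.5 kcal/mol): within the allowance. This step is itself among the 72 steps counted.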